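`Clc1ccccc1[CH2:2][C:4][Cl:5]`

A chlorophenyl group sits on C2 and a chlorine atom, Cl5, sits on C4 in the reaction `Clc1ccccc1[CH2:2][C:4][Cl:5]>>Clc1ccccc1/[CH:2]=[CH:4]\[Cl:5]`. The step drawn here, read from left to right, is a 1,2-shift of hydrogen in a singlet carbene. The chlorine of the chlorophenyl group stands on the ring carbon next to the one joined to C2. In the reactant `[Cl:5][C:4][CH2:2]c1ccccc1Cl`, C2 is a methylene carbon between the ring and C4, and it carries H2 and one further hydrogen. C4 is the carbene carbon: it has two neighbours, C2 and Cl5, and bears no hydrogen. The product `[Cl:5]/[CH:4]=[CH:2]\c1ccccc1Cl` is an alkene, with the ring and one hydrogen on C2 and with Cl5 and the former H2 on C4. H2 passes from C2 to C4. The C4-H2 bond is new on the product side, and the C2-H2 bond is gone. C2-C4, a single bond in the reactant, rises to a double bond in the product. C2 and C4 each have three neighbours in the product. The drawing of the product places the ring and Cl5 on the same side of the double bond, and H2 on the same side as the hydrogen on C2. Both levels are run on one set of geometries, from B3LYP-D3(BJ)/def2-SVP; a reaction energy is the difference between the reactant and the product, each at its lowest located minimum; electronic energies in the gas phase are used throughout. This step's reaction energy is -62.7 kcal/mol at B3LYP-D3(BJ)/def2-SVP and -60.7 kcal/mol at B3LYP-D3(BJ)/def2-TZVP: the reaction energy shifts by +2.0 kcal/mol. In this class, with 117 steps counted, shifts run from +0.7 kcal/mol to +2.2 kcal/mol in eight cases of ten, with a median of +1.5 kcal/mol; this step, one of those counted, lies inside that span. As to a further step of the class, the class's rule gives its reaction energy at B3LYP-D3(BJ)/def2-TZVP as the one at B3LYP-D3(BJ)/def2-SVP plus 1.5 kcal/mol, with a margin of 0.8 kcal/mol, that span's farthest reach from its median; such a margin covers the move from one level to the other and says nothing of the error left at the second. This step by the rule: -62.7 kcal/mol plus 1.5 kcal/mol comes to -61.2 kcal/mol; the value computed at B3LYP-D3(BJ)/def2-TZVP is -60.7 kcal/mol; 0.5 kcal/mol apart, inside the margin.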